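Two bonds have to be made in `[N-:2]=[N+:8]=[O:4].COC[CH:1]=[C:7](C)C>>COC[C@@H:1]1[O:4][N:8]=[N:2][C:7]1(C)C`: O4-C1 and N2-C7. No bond is drawn as breaking; C1-C7 drops to a single bond, and O4-N8 drops to a single bond. N2-N8 is drawn double on both sides of the arrow. As drawn, from left to right, this step is a 1,3-dipolar cycloaddition of nitrous oxide to an alkene. The discussion here keeps to that one step and to its calculated path.

The partners deserve a careful reading. In `[N-:2]=[N+:8]=[O:4]`, N8 is the central atom, bonded to N2 and to O4; it carries the positive formal charge, and N2 carries the negative one. In `COC[CH:1]=[C:7](C)C`, C1 bears one hydrogen and the methoxymethyl group, and C7 bears two methyl groups. Each new bond joins an atom of one partner to an atom of the other: O4 goes to C1, the carbon with the single substituent, and N2 goes to C7, the carbon with the two methyl groups.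

The drawn product, `COC[C@@H:1]1[O:4][N:8]=[N:2][C:7]1(C)C`, holds a five-membered ring and carries no formal charges. Its ring runs from C1 through O4, N8, N2 and C7 back to C1. C1 and C7 stay bonded to each other, as do O4 and N8, and N8 and N2. The methoxymethyl group stays on C1, which is a stereocentre as drawn, and both methyl groups stay on C7.

Two matters stay open in the drawing: the height of the barrier and the place of the transition state along the path. Throughout, energies are given in electronic energy at B3LYP-D3(BJ)/def2-SVP in the gas phase and a barrier is counted from the complex of the two partners, unless something else is named. For the bonds, the charges are IAO charges and the bond orders are of Wiberg's kind, in the IAO basis.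

The atoms to look at are the pairs O4 with C1 and N2 with C7. 2% into the stretch of the path in which the bonds change, the electronic energy at B3LYP-D3(BJ)/def2-SVP in the gas phase stands at 16.0 kcal/mol above the complex of the two partners; O4-C1 is 2.44 Å long (bond order 0.05), N2-C7 is 2.45 Å long (0.06).

How high does the path stand at its top? For this step the calculation gives a barrier of 27.9 kcal/mol at B3LYP-D3(BJ)/def2-SVP in the gas phase, in electronic energy, above the complex of the two partners, and beside it stands a barrier of 31.3 kcal/mol at ωB97M-V/def2-TZVP//B3LYP-D3(BJ)/def2-SVP in the gas phase, in electronic energy, above the complex of the two partners.

Where does the transition state lie? The transition state is reached at 44% of the stretch of the path in which the bonds change, and judged by how far the bond changes have come, the transition state is early. The path has a single stage.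

Attention returns to O4-C1 and N2-C7. 76% into the stretch of the path in which the bonds change, the electronic energy at B3LYP-D3(BJ)/def2-SVP in the gas phase stands at 16.8 kcal/mol above the complex of the two partners; O4-C1 is 1.80 Å long (bond order 0.67), N2-C7 is 1.72 Å long (0.77). From the point at 76% of that stretch the energy has 21.7 kcal/mol yet to fall to the minimum at the product end of the path. The step has a reaction energy of -4.9 kcal/mol at B3LYP-D3(BJ)/def2-SVP in the gas phase, in electronic energy, between the minima at the two ends of the path. On the same geometries the more reliable ωB97M-V/def2-TZVP gives this step a reaction energy of -11.9 kcal/mol.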